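Let us put the step on the board and read it from the left: `O=C(N1C[C@H](O)[C@@H](O)C1)/[CH:8]=[CH:9]/c1ccsc1.o1[cH:3][cH:6][cH:5][cH:2]1>>O=C(N1C[C@H](O)[C@@H](O)C1)[C@@H:8]1[C@@H:9](c2ccsc2)[C@H:3]2O[C@@H:2]1[CH:5]=[CH:6]2`. The forecaster pictured a concerted thermal step in which the furan would act as the four-carbon diene through C2 and C3 and the alkene C8-C9 as the two-carbon partner. The forecaster saw the structures, the bonds that change, the method and what was asked, but no number. The drawing shows a Diels-Alder reaction.

Let us stay with the drawing for a moment. C8 carries the amide carbonyl and C9 carries the thiophene ring. C9-C3 and C8-C2 are the new bonds, and in the product the furan oxygen bridges C3 and C2. C8-C9 becomes a single bond. C3-C6 and C5-C2 drop to single bonds as well, and C6-C5 turns into a double bond.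

What should this step cost? The forecaster reasoned that the furan would have to give up the stabilisation of its ring, and that part of this loss would be felt at the saddle point. The forecaster judged that the amide would be a weak acceptor: nitrogen lone-pair donation would feed its carbonyl, so that the group would withdraw less than an ester or a ketone. The forecaster argued that the thiophene ring on C9 would lose part of its conjugation with the alkene at the transition state. It reasoned that attraction between the partners would lower the electronic energy against all this.

Then the two new bonds. The forecaster assumed that the furan would be the electron-rich partner, and it expected a moderately uneven transition state. The forecaster reasoned that the amide would polarise the alkene and make C9 the electrophilic end. The forecaster inferred that bond formation at C9-C3 would come earlier and that negative charge would develop next to the carbonyl on C8. It judged that the thiophene ring would partly offset this by stabilising charge or radical character at C9. The forecaster concluded that C9-C3 would be the shorter of the two at the saddle point and that C8-C2 would be the longer.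

Now we turn to the calculation. Energies and geometries were taken from a neural network potential, OrbMol v2. The potential imitates ωB97M-V with def2-TZVPD. A small network trained on related steps at the potential's target DFT level corrected geometries and energies alike. Gas-phase electronic energy is meant, measured from the separated molecules.

For this step we find a 20.0 kcal/mol barrier. The blind guess of 23.0 kcal/mol for the barrier lies 3.0 kcal/mol over the calculated value. Across the whole step the calculation shows an energy change of -11.1 kcal/mol, between the separated, relaxed molecules of both sides. Let us write the product geometry beside that, with C9-C3 of length 1.56 Å at the product end of the path, next to C8-C2 measuring 1.57 Å at the end of the path. The barrier comes from a single starting conformer.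

Now we look at the transition state itself, and we need one definition on the board: Wiberg bond orders and charges were computed with GFN2-xTB. In the furan ring the optimised structure has C3-C6 with a bond order of 1.29 at the transition state, C6-C5 with a bond order of 1.56 and C5-C2 with a bond order of 1.31. The alkene bond stands as C8-C9 with a bond order of 1.38. For the new bonds we note C9-C3 with a bond order of 0.41, beside C8-C2 with a bond order of 0.34.

That leaves the distances. The saddle point has C9-C3 measuring 2.03 Å. The guess of 2.10 Å for C9-C3 is 0.07 Å longer than the calculated value. Across the ring from it we read C8-C2 measuring 2.18 Å at the transition state. The guess of 2.27 Å for C8-C2 is 0.09 Å longer than the calculated value. The carbonyl group on the alkene lies under the diene (endo), and the other approach is not told here.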